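Look first at what sits on the reacting atoms of `C=[CH:9][C@H:2](O)[C@H:1](O)[N:3](C)C`: C1 carries a hydroxyl group, a hydrogen and the dimethylamino nitrogen N3, and its neighbour C2 carries a hydroxyl group, a hydrogen and a vinyl group, attached through C9. The reaction as drawn is `C=[CH:9][C@H:2](O)[C@H:1](O)[N:3](C)C>>O/[CH:2]=[CH:1]\O.C=[CH:9][N:3](C)C`. What changes in this step is this: a carbon-nitrogen bond forms, a carbon-carbon bond breaks, a carbon-nitrogen bond breaks and a carbon-carbon single bond becomes a double bond; the class of this step holds steps that start from one molecule, taken from two public data sets and computed anew, that share one pattern of such changes with it. In the steps of one class the same bonds change and the same ones share an atom; the members have at most 10 non-hydrogen atoms.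

With a hydroxyl group and an amine nitrogen on one carbon, C1 is a hemiaminal carbon. C2 is an allylic alcohol carbon, and both are drawn as stereocentres. N3 bears two methyl groups and no hydrogen. C9 bears one hydrogen and is double-bonded to a methylene end. One molecule goes in and two come out. In the same step, the new N3-C9 bond forms, C2-C9 breaks and C1-N3 breaks. At the saddle point, the reacting atoms C1, C2, C9 and N3 form a ring of four atoms. In one product, C1-C2 rises to a double bond, each of these carbons bears one hydroxyl group and one hydrogen, and the two hydroxyl groups are drawn on the same side, giving an enediol. In the other, N3 is bonded directly to C9, giving an enamine.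

Counted from the minimum at the reactant end of the path: electronic energies, gas phase, geometries from B3LYP-D3(BJ)/def2-SVP throughout. The barrier of this step: 71.1 kcal/mol at B3LYP-D3(BJ)/def2-SVP; 73.6 kcal/mol at ωB97M-V/def2-TZVP; the move, +2.5 kcal/mol. In its class, 419 steps computed alike, the same change comes to +3.8 kcal/mol in the median and to between +0.7 kcal/mol and +7.7 kcal/mol in eight of ten: this step lies inside that span. The class's median move, +3.8 kcal/mol, is smaller than the allowance, so it is the allowance that counts; the barrier at ωB97M-V/def2-TZVP of a next step computed alike is estimated by its barrier at B3LYP-D3(BJ)/def2-SVP with the class's median added, give or take 3.9 kcal/mol: in the class itself that held for eight of ten or more of the steps. This step's own barriers, 71.1 kcal/mol at B3LYP-D3(BJ)/def2-SVP and 73.6 kcal/mol at ωB97M-V/def2-TZVP, differ by 2.5 kcal/mol; the sum with the median, 74.9 kcal/mol, is 1.3 kcal/mol off, within the allowance. This step is itself among the 419 steps counted.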